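We start from the reaction as drawn, `C=[CH:3][C:8](N)=[O:6].[OH2:9]>>C=[C:3]([OH:9])[CH:8](N)[OH:6]`. Among the atoms of the amide group, the vinyl group and the water, is it the carbonyl carbon whose charge becomes more negative than any other on the way to the transition state?

An acrylamide and a water molecule become one enol that carries an amino alcohol carbon. C8-H3, C3-O9 and O6-H9 form; C3-H3 and O9-H9 break. For the starting point, the reactant end of the path is one complex in which the two partners lie side by side.

Atom by atom, the IAO charge, at B3LYP-D3(BJ)/def2-SVP, in e at the reactant end of the path, then at the transition state, then at the product end: H3 0.13, 0.14, 0.12; C3 -0.20, 0.13, 0.17; O9 -0.70, -0.62, -0.48; H9 0.34, 0.34, 0.34; O6 -0.49, -0.61, -0.53; C8 0.43, 0.29, 0.18.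

C8 is the carbonyl carbon of the amide, bonded to the nitrogen, to O6 and to the vinyl carbon, and on the way to the transition state C8 has become more negative by 0.14 e: the largest such shift among the named atoms. Its neighbour C3 is the inner vinyl carbon, the one that holds H3 beside the terminal methylene group, and among the named atoms C3 has become more positive by 0.33 e on the way to the transition state, more than any other. Of the whole shift in charge on the named atoms the larger part lies before the transition state.

Bond by bond, the Wiberg order (IAO basis, at B3LYP-D3(BJ)/def2-SVP) at the reactant end of the path, the transition state, the product end: C8-H3 0.00, 0.61, 0.93; C3-O9 0.00, 0.23, 1.07; O6-H9 0.08, 0.17, 0.86; C3-H3 0.95, 0.23, 0.00; O9-H9 0.80, 0.70, 0.00; C8-O6 1.64, 1.28, 0.94.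

We look at the hydrogen H3 on the vinyl carbon and at the water hydrogen H9 that faces the carbonyl oxygen O6: among the bonds that form or break the one furthest along at the transition state is C3-H3, which breaks, at 76% of its change in bond order; the one least far along is O6-H9, which forms, at 11%. Reactant end of the path, transition state, product end: in that order, the sum of the Wiberg orders of the changing bonds that end at one atom: C8 (C8-H3 and C8-O6): 1.64, 1.89, 1.87, the transition state's neither the lowest nor the highest of the three by as much as 0.10; C3 (C3-O9 and C3-H3): 0.95, 0.46, 1.07, the transition state's the lowest of the three.

With the six reacting atoms of amide, vinyl carbon and water closed into one ring at the transition state, the calculation gives a barrier in electronic energy above the separated molecules at ωB97M-V/def2-TZVP//B3LYP-D3(BJ)/def2-SVP in the gas phase that comes to 94.4 kcal/mol.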